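Bonds to make and break in `COC[N:5]=[N+:6]=[N-:7].C[C:2]#[C:9]Br>>COC[n:5]1[n:6][n:7][c:2](C)[c:9]1Br`: N5-C9 and N7-C2 form, and none breaks. As drawn, from left to right, this step is a 1,3-dipolar cycloaddition of an azide to an alkyne. The azide `COC[N:5]=[N+:6]=[N-:7]` is a chain of three nitrogens, N5, N6 and N7, with a formal plus charge on N6 and a formal minus charge on N7. N5 carries a methoxymethyl group: a methylene carbon bonded to N5 and to the oxygen of a methoxy group. The alkyne `C[C:2]#[C:9]Br` has a methyl group on C2 and a bromine on C9, and C9-C2 is drawn as a triple bond. The product `COC[n:5]1[n:6][n:7][c:2](C)[c:9]1Br` is a triazole, a five-membered ring of N5, N6, N7, C2 and C9, and it carries no formal charges. Drawn with alternating bonds, N5-N6 drops to a single bond and C9-C2 is a double bond. The bromine stands on the ring carbon next to the nitrogen with the methoxymethyl group, and the methyl group stands on the ring carbon next to N7. Every barrier here is an electronic energy at B3LYP-D3(BJ)/def2-SVP; nothing was optimised in a solvent model: the gas-phase geometries are kept, and the energy in such a model is computed on them as they are; barriers are heights above the separated molecules. This step has a barrier of 14.3 kcal/mol in the gas phase and one of 15.5 kcal/mol in a conductor-like polarizable continuum model of toluene, and the shift is +1.2 kcal/mol. Taking the 486 counted steps of the class together, the median of the shifts is +1.1 kcal/mol, and +0.6 kcal/mol to +1.7 kcal/mol is the span of eight in ten; this step belongs to those counted and lies within that span. As for a further step of this class, the barrier in the gas phase plus 1.1 kcal/mol serves as the estimate of the one in the conductor-like model of toluene, the margin being 0.6 kcal/mol (so far does the span reach from its median); the margin speaks of the shift alone and leaves open whether the continuum model is right; more than half of the median shift is margin here (0.6 kcal/mol of 1.1 kcal/mol): the direction carries to a further step, the size much less so. Worked through for this step, 14.3 kcal/mol plus 1.1 kcal/mol equals 15.4 kcal/mol; the barrier computed in the conductor-like model of toluene is 15.5 kcal/mol; the two lie 0.1 kcal/mol apart, inside the margin; the barrier in the gas phase, left as it is, lies 1.2 kcal/mol from the value computed in the conductor-like model of toluene.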